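`CC[C:8]([CH+]/[CH:4]=[CH:9]/[c:3]1ccccc1)=[CH2:2]`

An ethyl group sits on C8 and a phenyl group on C9 in the step as drawn, `CC[C:8]([CH+]/[CH:4]=[CH:9]/[c:3]1ccccc1)=[CH2:2]>>CC[C+:8]1C=[CH:4][C@H:9]([c:3]2ccccc2)[CH2:2]1`. The step drawn here, read from left to right, is a 4 pi electrocyclic ring closure of a pentadienyl cation.

What does the reactant hold? In `[CH2:2]=[C:8]([CH+]/[CH:4]=[CH:9]/[c:3]1ccccc1)CC` a chain of five carbons runs from the methylene end C2 through C8, then an unlabelled carbon, then C4, to C9. The bonds C2-C8 and C4-C9 are drawn double. The unlabelled carbon between them bears one hydrogen and the formal positive charge.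

What sits at the reacting atoms? C2 bears two hydrogens. C9, at the other end of the chain, bears one hydrogen and the phenyl group, attached through its ring carbon C3. C8 bears the ethyl group, and C4 bears one hydrogen.

Which bonds change? C2-C9 forms, joining the two ends of the chain. C2-C8 drops to a single bond, and C4-C9 drops to a single bond. The unlabelled carbon and C4 are joined by a double bond in the drawing of the product.

What is new in `CC[C+:8]1C=[CH:4][C@H:9]([c:3]2ccccc2)[CH2:2]1`? It has a ring of five carbons, closed by the new bond C2-C9. C2 is now a ring methylene. C9 is a stereocentre bearing the phenyl group. C8 is a ring carbon bearing the ethyl group and the formal positive charge.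

On geometries from B3LYP-D3(BJ)/def2-SVP throughout: electronic energies in the gas phase, with barriers from the reactant at its lowest located minimum. The barrier of this step: 15.8 kcal/mol at B3LYP-D3(BJ)/def2-SVP; 11.5 kcal/mol at ωB97M-V/def2-TZVP; the move, -4.3 kcal/mol. Among the 87 steps of its class computed alike the median move is -2.1 kcal/mol; between -4.3 kcal/mol and -0.3 kcal/mol lie eight of ten: this step lies at the lower edge of that span. The barrier at B3LYP-D3(BJ)/def2-SVP with the class's median added came within 2.2 kcal/mol of the barrier at ωB97M-V/def2-TZVP in eight of ten or more of these steps: allow for as much on a next step of the class. This step's own sum, 13.7 kcal/mol, misses its barrier at ωB97M-V/def2-TZVP by 2.2 kcal/mol: within the allowance; without the median added the miss is 4.3 kcal/mol; this step is itself among the 87 steps counted.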